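In `COc1ccccc1[C:5]1=[CH:6][CH:8]=[CH:9][CH2:3][S:4]1>>COc1ccccc1[C:5](/[CH:6]=[CH:8]\[CH:9]=[CH2:3])=[S:4]` the bond to be broken is S4-C3, and every bond to be made joins atoms already joined in the ring. As drawn, from left to right, this step is a six-electron ring opening of a 2H-thiopyran, in which the bond from sulfur to the saturated ring carbon breaks, to an open-chain thiocarbonyl compound with a cis middle double bond. The reactant is a six-membered ring of S4, C5, C6, C8, C9 and C3. C3 is the methylene carbon, bearing two hydrogens and bonded to S4 and C9. C5, the other neighbour of sulfur, carries an ortho-methoxyphenyl group, the methoxy group standing on the aryl carbon next to the point of attachment, and a double bond joins C5 to C6. C6, C8 and C9 each bear one hydrogen, and a further double bond joins C8 to C9. With S4-C3 broken, S4-C5 rises to a double bond, and C5 now bears sulfur as a thiocarbonyl group, the aryl group and C6. C8-C6 rises to a double bond, and C3-C9 rises to a double bond that makes C3 a methylene end. C6-C5 and C9-C8 each drop to a single bond. On geometries from B3LYP-D3(BJ)/def2-SVP throughout: electronic energies in the gas phase, with barriers from the reactant at its lowest located minimum. This step's barrier is 26.4 kcal/mol at B3LYP/def2-SVP and 26.3 kcal/mol at B3LYP-D3(BJ)/def2-SVP: it moves by -0.1 kcal/mol. In its class, 290 steps computed alike, the same change comes to +0.1 kcal/mol in the median and to between -0.1 kcal/mol and +0.5 kcal/mol in eight of ten: this step lies at the lower edge of that span. At +0.1 kcal/mol the class's median move adds little, so the allowance matters most; take the barrier at B3LYP/def2-SVP of a next step computed alike and add the median of its class; the barrier at B3LYP-D3(BJ)/def2-SVP should lie within 0.4 kcal/mol of that: it held in eight of ten or more of these steps. The bare distance between this step's two barriers is 0.1 kcal/mol; adding the median gives 26.5 kcal/mol and leaves 0.2 kcal/mol: within the allowance; here the barrier at B3LYP/def2-SVP taken as it is lies nearer than the sum. This step belongs to the 290 steps counted.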